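Look at the step `C/[N:1]=[CH:8]/[CH:5]=[C:3](/c1ccc([N+](=O)[O-])cc1)[O:6][C:2](C)=O>>C[N:1](/[CH:8]=[CH:5]\[C:3](c1ccc([N+](=O)[O-])cc1)=[O:6])[C:2](C)=O` and ask yourself which bonds have to be made and broken: N1-C2 forms and O6-C2 breaks. In the reactant, the acetyl carbon C2 is bonded to O6; in the product it is bonded to N1. What happens in the chain that joins those two atoms? Read it off the drawing, atom by atom: N1, C8, C5, C3, O6. N1-C8 drops to a single bond, C8-C5 rises to a double bond, C5-C3 drops to a single bond and C3-O6 rises to a double bond. C3 carries the nitrophenyl group on both sides, and N1 carries its methyl group on both sides. As drawn, from left to right, this step is a 1,5-shift of an acyl group from oxygen to nitrogen.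

Where do the structures come from? The saddle point and the minima on both sides were optimised at B3LYP-D3(BJ)/def2-SVP. Every other level you meet today is a single point on those structures. Two questions are open. How high is the barrier at each level? And what reaction energy does each level give? Energies are given in electronic energy at B3LYP-D3(BJ)/def2-SVP in the gas phase, unless something else is named, and a barrier is counted from the reactant at its lowest located minimum.

Begin with the level that found the structures, where the calculation has a barrier in electronic energy above the reactant at its lowest located minimum at B3LYP-D3(BJ)/def2-SVP in the gas phase that comes to 7.6 kcal/mol. Now take the single points, one level after another. The first of them yields a barrier in electronic energy above the reactant at its lowest located minimum at B3LYP/6-31G(d)//B3LYP-D3(BJ)/def2-SVP in the gas phase that comes to 11.2 kcal/mol. Next in line you find a barrier in electronic energy above the reactant at its lowest located minimum at B3LYP/def2-SVP//B3LYP-D3(BJ)/def2-SVP in the gas phase that comes to 9.5 kcal/mol. Then comes a barrier in electronic energy above the reactant at its lowest located minimum at PBE0-D3(BJ)/def2-SVP//B3LYP-D3(BJ)/def2-SVP in the gas phase that comes to 6.1 kcal/mol. Two levels remain, and the first of these delivers a barrier in electronic energy above the reactant at its lowest located minimum at ωB97X-D/6-311+G(d,p)//B3LYP-D3(BJ)/def2-SVP in the gas phase that comes to 10.0 kcal/mol. The other one comes out with a barrier in electronic energy above the reactant at its lowest located minimum at ωB97X-D/def2-TZVP//B3LYP-D3(BJ)/def2-SVP in the gas phase that comes to 11.1 kcal/mol.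

What about the two ends of the path? Here the calculation starts with a reaction energy in electronic energy between the separate, relaxed molecules of the two sides at B3LYP-D3(BJ)/def2-SVP in the gas phase that comes to -11.9 kcal/mol. Taking the single points in the same order, you read a reaction energy in electronic energy between the separate, relaxed molecules of the two sides at B3LYP/6-31G(d)//B3LYP-D3(BJ)/def2-SVP in the gas phase that comes to -8.6 kcal/mol. Beside it stands a reaction energy in electronic energy between the separate, relaxed molecules of the two sides at B3LYP/def2-SVP//B3LYP-D3(BJ)/def2-SVP in the gas phase that comes to -10.6 kcal/mol. Then you have a reaction energy in electronic energy between the separate, relaxed molecules of the two sides at PBE0-D3(BJ)/def2-SVP//B3LYP-D3(BJ)/def2-SVP in the gas phase that comes to -13.1 kcal/mol. The next entry is a reaction energy in electronic energy between the separate, relaxed molecules of the two sides at ωB97X-D/6-311+G(d,p)//B3LYP-D3(BJ)/def2-SVP in the gas phase that comes to -12.1 kcal/mol. The series closes with a reaction energy in electronic energy between the separate, relaxed molecules of the two sides at ωB97X-D/def2-TZVP//B3LYP-D3(BJ)/def2-SVP in the gas phase that comes to -10.8 kcal/mol.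

Now back to the saddle point. How far does each single point stand from the level of the geometry, and in which direction? Keep the same order as you go through them. Going from B3LYP-D3(BJ)/def2-SVP to B3LYP/6-31G(d)//B3LYP-D3(BJ)/def2-SVP, in electronic energy in the gas phase, raises the barrier, counted from the reactant at its lowest located minimum, by 3.6 kcal/mol. Next, going from B3LYP-D3(BJ)/def2-SVP to B3LYP/def2-SVP//B3LYP-D3(BJ)/def2-SVP, in electronic energy in the gas phase, raises the barrier, counted from the reactant at its lowest located minimum, by 1.9 kcal/mol. Then, going from B3LYP-D3(BJ)/def2-SVP to PBE0-D3(BJ)/def2-SVP//B3LYP-D3(BJ)/def2-SVP, in electronic energy in the gas phase, lowers the barrier, counted from the reactant at its lowest located minimum, by 1.5 kcal/mol. For the fourth single point, going from B3LYP-D3(BJ)/def2-SVP to ωB97X-D/6-311+G(d,p)//B3LYP-D3(BJ)/def2-SVP, in electronic energy in the gas phase, raises the barrier, counted from the reactant at its lowest located minimum, by 2.4 kcal/mol. Finally, going from B3LYP-D3(BJ)/def2-SVP to ωB97X-D/def2-TZVP//B3LYP-D3(BJ)/def2-SVP, in electronic energy in the gas phase, raises the barrier, counted from the reactant at its lowest located minimum, by 3.4 kcal/mol.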